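What barrier does the step `COC(=O)[C:7]#[N+:4][N-:5]C.Br[C:8]#[CH:1]>>COC(=O)[c:7]1[n:4][n:5](C)[c:8](Br)[cH:1]1` have, and how does the quoted number depend on the level of theory?

In `C[N-:5][N+:4]#[C:7]C(=O)OC` the ester group sits on C7 and the methyl group on N5, with N4 between these two atoms. In `[CH:1]#[C:8]Br` the bromine sits on C8 and a hydrogen on C1. C7-C1 and N5-C8 are the two new bonds, and the reacting atoms form a ring of five atoms at the transition state. The step drawn here, read from left to right, is a 1,3-dipolar cycloaddition of a nitrile imine to an alkyne.

The forecaster reasoned that the ester on C7 should make the dipole electrophilic and lower its acceptor orbital. It expected the filled orbital of the alkyne to meet the empty orbital of the dipole. The forecaster argued that the bromine on C8 should polarise the alkyne and leave C1 as its more nucleophilic end. It judged that a terminal alkyne should be somewhat less reactive than a strained or electron-poor alkene. For the energy of the whole step, the forecaster reasoned that turning two triple bonds into a substituted aromatic ring should be very strongly downhill. It thought that the absence of new saturated centres should add to this release.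

The first number to settle is the barrier. Barriers are counted from the separated molecules; unless something else is named they are given in electronic energy, in the gas phase, at ωB97M-V/def2-TZVP//B3LYP-D3(BJ)/def2-SVP. For the step as drawn, the calculation finds a barrier in electronic energy above the separated molecules at ωB97M-V/def2-TZVP//B3LYP-D3(BJ)/def2-SVP in the gas phase that comes to 8.4 kcal/mol. As for the height of the climb, the blind forecast of 11.0 kcal/mol for the barrier in electronic energy above the separated molecules at ωB97M-V/def2-TZVP//B3LYP-D3(BJ)/def2-SVP in the gas phase lies 2.6 kcal/mol over the calculated value.

Next comes the energy of the whole step. The two sides are separated by a -120.4 kcal/mol reaction energy in electronic energy between the separate, relaxed molecules of the two sides at ωB97M-V/def2-TZVP//B3LYP-D3(BJ)/def2-SVP in the gas phase. The blind forecast of -85.0 kcal/mol for the reaction energy in electronic energy between the separate, relaxed molecules of the two sides at ωB97M-V/def2-TZVP//B3LYP-D3(BJ)/def2-SVP in the gas phase lies 35.4 kcal/mol over the calculated value.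

The barrier also depends on the method applied to the same structures. With the saddle point and the minima on both sides kept as optimised at B3LYP-D3(BJ)/def2-SVP, the barrier in electronic energy above the separated molecules in the gas phase comes to 3.7 kcal/mol at B3LYP-D3(BJ)/def2-SVP, 9.0 kcal/mol at B3LYP/6-31G(d), 6.8 kcal/mol at M06-2X/6-31G(d) and 8.4 kcal/mol at ωB97M-V/def2-TZVP. Set against B3LYP-D3(BJ)/def2-SVP, B3LYP/6-31G(d)//B3LYP-D3(BJ)/def2-SVP raises the barrier, counted from the separated molecules, by 5.3 kcal/mol, both in electronic energy in the gas phase. In the same comparison, set against B3LYP-D3(BJ)/def2-SVP, M06-2X/6-31G(d)//B3LYP-D3(BJ)/def2-SVP raises the barrier, counted from the separated molecules, by 3.1 kcal/mol, both in electronic energy in the gas phase.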